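Let us start with what we can read off the board. We have the bromo member, `Brc1nncnn1`, and the tert-butyl member, `CC(C)(C)c1nncnn1`, and both meet the same partner, `C#COC`. Each of the two rings has six members, four of them nitrogen. The whole step for the bromo member, with its labels, looks like this: `Br[c:2]1[n:7][n:10][cH:8][n:5][n:6]1.CO[C:4]#[CH:9]>>CO[C:4]1=[CH:9][C@:2]2(Br)[N:7]=[N:10][C@H:8]1[N:5]=[N:6]2`. Now we can name the atoms. C2 carries the group we vary, and C8, across the ring, carries a hydrogen. On the alkyne, C4 bears the methoxy group and C9 bears a hydrogen. Two bonds form, C2-C9 and C8-C4. So the one change sits right on an atom that gains a bond. We also see N7-N10 and N6-N5 rise to double bonds in the drawn product, and C4-C9 drop from a triple to a double bond.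

The forecaster reasoned that bromine would drain density from the ring and make C2 a better electrophile toward C9. It reasoned that the tert-butyl group would be a weak donor and would slow the reaction electronically. That group should also stand in the way of the incoming C9 while C2 turns tetrahedral. The forecaster concluded that the bromo member would have the lower barrier and guessed a size for the gap.

The setting, unless another is named: electronic energy, ωB97M-V/def2-TZVP//B3LYP-D3(BJ)/def2-SVP, the gas phase, with a barrier measured from the separated molecules. On the direction of the change, the blind forecast that the bromo member would have the lower barrier holds: the barrier in electronic energy above the separated molecules at ωB97M-V/def2-TZVP//B3LYP-D3(BJ)/def2-SVP in the gas phase for the tert-butyl member, 17.7 kcal/mol, is higher than that for the bromo member, 15.9 kcal/mol. The blind forecast of 3.5 kcal/mol for the gap by which the bromo member would lie below the other, both barriers taken in electronic energy above the separated molecules at ωB97M-V/def2-TZVP//B3LYP-D3(BJ)/def2-SVP in the gas phase, came out 1.7 kcal/mol too large, which counts as a hit. In the calculation, the barrier in electronic energy above the separated molecules at ωB97M-V/def2-TZVP//B3LYP-D3(BJ)/def2-SVP in the gas phase of the tert-butyl member lies 1.8 kcal/mol above that of the bromo member.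

Now we go to the transition state of each member. The varied group stands on C2. The bond to ask about is C2-C9. C2-C9 at the transition state of the bromo member, 2.23 Å, is longer than that bond at the transition state of the tert-butyl member, 2.08 Å. The bond orders are of Wiberg's kind, in the IAO basis, at B3LYP-D3(BJ)/def2-SVP. The share of its change in bond order that C2-C9 has made at the transition state of the bromo member, 29%, is smaller than that at the transition state of the tert-butyl member, 37%.

We move across the ring to C8, where the hydrogen stands in both members. For C8-C4, C8-C4 at the transition state of the bromo member, 2.15 Å, is shorter than that bond at the transition state of the tert-butyl member, 2.33 Å. The share of its change in bond order that C8-C4 has made at the transition state of the bromo member, 30%, is larger than that at the transition state of the tert-butyl member, 22%.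

Now each member on its own. In the bromo member, C2-C9 at the transition state of the bromo member, 2.23 Å, is longer than C8-C4, 2.15 Å, and at the transition state of the bromo member, C8-C4 and C2-C9 are about equally far along. For the tert-butyl member, C8-C4 at the transition state of the tert-butyl member, 2.33 Å, is longer than C2-C9, 2.08 Å. Across the pair, the transition state is early in both members. At the end of the step, the reaction energy in electronic energy between the separate, relaxed molecules of the two sides at ωB97M-V/def2-TZVP//B3LYP-D3(BJ)/def2-SVP in the gas phase for the bromo member, -49.8 kcal/mol, and that for the tert-butyl member, -49.6 kcal/mol, are about the same. Next, the barrier in electronic energy above the separated molecules at B3LYP-D3(BJ)/def2-SVP in the gas phase for the bromo member, 12.3 kcal/mol, and that for the tert-butyl member, 13.1 kcal/mol, are about the same.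

And the C2-C9 distance at the transition state, beside the barrier?

In this pair the lower barrier in electronic energy above the separated molecules at ωB97M-V/def2-TZVP//B3LYP-D3(BJ)/def2-SVP in the gas phase goes with the longer C2-C9 distance at the transition state.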